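Start with the groups you can read off the drawing, on either side of one carbonyl carbon: `[H]/N=[C:7](\N)[C:9](=[O:4])/[C:5](N)=N\O>>[O+:4]#[C-:9].[H]/N=[C:7](N)/[C:5](N)=N\O`. The class of this step gathers steps that start from one molecule, drawn from two public data sets and recomputed alike, in each of which, as here, a carbon-carbon bond forms, two carbon-carbon bonds break and a carbon-oxygen double bond becomes a triple bond. The class takes in which changing bonds share an atom and leaves out all else in a structure; in size the members go up to 10 non-hydrogen atoms. What does the reactant hold? Its centre is C9, a carbonyl carbon double-bonded to O4 and single-bonded to two further carbons, C5 and C7. C7 carries an amino group and an imine nitrogen that bears a hydrogen. C5 carries an amino group too, and its other nitrogen is an oxime nitrogen with a hydroxyl group on it. You have, then, an amidine carbon on one side of the carbonyl and an amidoxime carbon on the other. Which bonds change? C9-C5 breaks and C9-C7 breaks, so C9 has O4 as its one partner. C5-C7 forms, a new bond that joins the two flanking carbons directly. What comes out? There are two molecules. One is carbon monoxide, drawn with a triple bond between C9 and O4, a formal negative charge on C9 and a formal positive charge on O4. The other is the chain that remains, in which C5 and C7 each bear their two nitrogens and each other. On geometries from B3LYP-D3(BJ)/def2-SVP throughout: electronic energies in the gas phase, with barriers from the minimum at the reactant end of the path. This step's barrier is 78.5 kcal/mol at B3LYP-D3(BJ)/def2-SVP and 76.7 kcal/mol at ωB97M-V/def2-TZVP: it moves by -1.8 kcal/mol. In its class, 37 steps computed alike, the same change comes to +1.0 kcal/mol in the median and to between -2.5 kcal/mol and +5.0 kcal/mol in eight of ten: this step lies inside that span. Here the allowance outweighs the class's median move, +1.0 kcal/mol; for a next step computed alike expect the barrier at ωB97M-V/def2-TZVP within 4.0 kcal/mol of its barrier at B3LYP-D3(BJ)/def2-SVP plus the class's median: of the steps counted, eight of ten or more bear that out. This step's own barriers, 78.5 kcal/mol at B3LYP-D3(BJ)/def2-SVP and 76.7 kcal/mol at ωB97M-V/def2-TZVP, differ by 1.8 kcal/mol; once the median is added the distance is 2.8 kcal/mol (the sum: 79.5 kcal/mol): within the allowance; for this one step adding the median widens the miss. This step is one of the 37 steps counted.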